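Question: for the ring opening of `C[c:9]1[cH:3][n:7]oc1` to `[C-]#[N+]O/C=C/C`, how high is the barrier, and how does that number move when the saddle point is evaluated at other levels of theory?

Answer. Two bonds have to be broken and one made. C3-H3 breaks, C9-C3 breaks, and C9-H3 forms. With labels the step is written `C[c:9]1co[n:7][cH:3]1>>C/[CH:9]=C/O[N+:7]#[C-:3]`. In the reactant, C3 is a ring carbon that stands between N7 and C9 and carries H3. C9 is the ring carbon that carries the methyl group. In the product, C3 is bonded to N7 alone, as the terminal carbon of an isocyanide group that hangs on the oxygen, with a formal negative charge on C3 and a formal positive charge on N7. The former H3 now stands on C9, which has become one end of an open-chain carbon-carbon double bond. The hydrogen thus passes from one carbon to its neighbour while the bond between these two carbons is given up. At the saddle point the reacting atoms C3, H3 and C9 form a ring of three atoms.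

How much energy does such a shift cost, and what does the product end of the path cost against the reactant end? A convention comes before any number: unless something else is named, an energy here is an electronic energy at B3LYP-D3(BJ)/def2-SVP in the gas phase, and a barrier is counted from the minimum at the reactant end of the path. For the climb the calculation gives a 100.4 kcal/mol barrier in electronic energy above the minimum at the reactant end of the path at B3LYP-D3(BJ)/def2-SVP in the gas phase. Across the whole step it gives a reaction energy of 62.8 kcal/mol in electronic energy between the minima at the two ends of the path at B3LYP-D3(BJ)/def2-SVP in the gas phase.

What does the dispersion term contribute to this barrier? According to the calculation, at B3LYP-D3(BJ)/def2-SVP, in electronic energy, the D3(BJ) dispersion term moves the barrier, counted from the minimum at the reactant end of the path, by 0.1 kcal/mol, which counts as about the same.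

Next come the two other functionals with the other basis set. How does the barrier respond to each? For the one, the calculation finds that going from B3LYP-D3(BJ)/def2-SVP to M06-2X/def2-TZVP//B3LYP-D3(BJ)/def2-SVP, in electronic energy in the gas phase, raises the barrier, counted from the minimum at the reactant end of the path, by 2.1 kcal/mol. Its result for the whole step is a reaction energy of 59.7 kcal/mol in electronic energy between the minima at the two ends of the path at M06-2X/def2-TZVP//B3LYP-D3(BJ)/def2-SVP in the gas phase. For the other, the calculation finds that going from B3LYP-D3(BJ)/def2-SVP to ωB97M-V/def2-TZVP//B3LYP-D3(BJ)/def2-SVP, in electronic energy in the gas phase, raises the barrier, counted from the minimum at the reactant end of the path, by 2.0 kcal/mol. There the whole step comes out with a reaction energy of 62.8 kcal/mol in electronic energy between the minima at the two ends of the path at ωB97M-V/def2-TZVP//B3LYP-D3(BJ)/def2-SVP in the gas phase.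

Set side by side, the calculations show that with the saddle point and the minima on both sides kept as optimised at B3LYP-D3(BJ)/def2-SVP, the barrier in electronic energy above the minimum at the reactant end of the path in the gas phase comes to 100.5 kcal/mol at B3LYP/def2-SVP, 102.5 kcal/mol at M06-2X/def2-TZVP, 102.5 kcal/mol at ωB97M-V/def2-TZVP and 100.4 kcal/mol at B3LYP-D3(BJ)/def2-SVP.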